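`C[C:8](=O)[CH2:5][CH2:3]C(N)O`

Student: How far does the barrier of this fragmentation depend on the level at which it is evaluated?

Tutor: Begin with the ring in which the bonds change. At the saddle point the reacting atoms C3, C5, C8 and H3 form a ring of four atoms. In the starting ketone `C[C:8](=O)[CH2:5][CH2:3]C(N)O` the carbonyl carbon C8 is bonded to the methylene carbon C5, C5 is bonded to C3, and C3 carries H3 as well as the carbon that bears the amino and hydroxyl groups. Read the products against that. C5-C8 breaks and C3-H3 breaks, while C8-H3 forms as a new bond. C3-C5 rises to a double bond. What leaves is the alkene `C=CC(N)O` and the aldehyde `CC=O`.

Two questions are open. How high does the saddle point stand above the reactant? And what happens to that height when the energy is evaluated again at other levels, as single points on the structures already optimised?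

An energy needs its convention, and here barriers are counted from the minimum at the reactant end of the path; unless something else is named they are given in electronic energy, in the gas phase, at B3LYP-D3(BJ)/def2-SVP. That level is also the one at which the geometries were found.

Take the shifts before the heights themselves, going through the other levels one by one. With the dispersion term left out and the basis set kept, set against B3LYP-D3(BJ)/def2-SVP, B3LYP/def2-SVP//B3LYP-D3(BJ)/def2-SVP moves the barrier, counted from the minimum at the reactant end of the path, by 0.6 kcal/mol, which counts as about the same, both in electronic energy in the gas phase. Turning to the next level, set against B3LYP-D3(BJ)/def2-SVP, M06-2X/def2-TZVP//B3LYP-D3(BJ)/def2-SVP lowers the barrier, counted from the minimum at the reactant end of the path, by 1.1 kcal/mol, both in electronic energy in the gas phase. For the remaining level, set against B3LYP-D3(BJ)/def2-SVP, ωB97M-V/def2-TZVP//B3LYP-D3(BJ)/def2-SVP moves the barrier, counted from the minimum at the reactant end of the path, by 0.0 kcal/mol, which counts as about the same, both in electronic energy in the gas phase.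

Now the heights, in the same order of levels. The calculation places a barrier of 75.7 kcal/mol in electronic energy above the minimum at the reactant end of the path at B3LYP-D3(BJ)/def2-SVP in the gas phase. The single point that comes next yields a barrier of 76.3 kcal/mol in electronic energy above the minimum at the reactant end of the path at B3LYP/def2-SVP//B3LYP-D3(BJ)/def2-SVP in the gas phase. Then there is a barrier of 74.7 kcal/mol in electronic energy above the minimum at the reactant end of the path at M06-2X/def2-TZVP//B3LYP-D3(BJ)/def2-SVP in the gas phase. The list closes with a barrier of 75.7 kcal/mol in electronic energy above the minimum at the reactant end of the path at ωB97M-V/def2-TZVP//B3LYP-D3(BJ)/def2-SVP in the gas phase.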